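I begin with what the forecaster could see. It had the two reactants, `NC[CH:5]=[CH2:7]` and `[OH:8][CH2:4][CH3:3]`. It had the two products, `[O:8]=[CH2:4]` and `NC[CH:5]([CH3:7])[CH3:3]`. It was told which bonds change. It had no energy, no length and no bond order from any calculation.

I read the drawings myself. H8 sits on O8 in the alcohol. C3 is the methyl carbon, bonded to C4. C5 and C7 are the two alkene carbons, and C7 is the terminal one. H8-C7 forms. C3-C5 forms. O8-H8 breaks. C4-C3 breaks. In the drawn products C4-O8 rises to a double bond and C5-C7 drops to a single bond. The six reacting atoms make a ring of six at the transition state.

Now the forecaster's reasoning. The forecaster reasoned that handing a saturated methyl carbon from one carbon to another inside a ring should cost a great deal. It reasoned that this carbon would overlap poorly with both of its partners. The forecaster judged that the alkene would get almost no electronic help from its aminomethyl group. The barrier was therefore expected to be very high.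

On the look of the transition state, the forecaster reasoned from a balance of bonds lost and bonds made. It thought that the new carbonyl pi bond should roughly pay for the oxygen-hydrogen bond given up. The forecaster concluded that a nearly even balance should put the transition state in the middle.

On the lengths, the forecaster pictured the methyl group lodged between its two carbon partners, so it expected the breaking bond to C4 to be strongly stretched. It reasoned that putting H8 on C7 would build positive character at C5. The forecaster thought that H8 should therefore be substantially handed over.

The RGD1 data set reports no path followed from this saddle point at a DFT level; it assigned the saddle point to this reaction with a trained classifier. The saddle point and the energies are the set's: electronic energies at B3LYP-D3/TZVP in the gas phase, each side as the set optimised it, each molecule on its own. Ours, at B3LYP-D3(BJ)/def2-SVP on the set's geometries, are the bond orders (Wiberg, IAO basis) and the IAO charges.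

I take the geometry before anything else. The hydrogen comes up at once. The saddle point has H8-C7 measuring 1.16 Å at the transition state. On that distance: the forecast of 1.35 Å for H8-C7 is 0.19 Å longer than the calculated value. The bond that H8 leaves is my next stop, and I find O8-H8 measuring 1.57 Å.

Next, the methyl group. On its old side the optimised structure has C4-C3 measuring 2.06 Å. The forecast of 2.10 Å for C4-C3 is 0.04 Å longer than the calculated value and counts as a hit. On its new side I note C3-C5 measuring 2.43 Å.

How far has each bond come? For the hydrogen pair: H8-C7 stands at 73% of its change in bond order, and O8-H8 stands at 80% of its change in bond order. For the methyl pair: C4-C3 stands at 48% of its change in bond order, and C3-C5 stands at 36% of its change in bond order. I set hydrogen against carbon. H8-C7 is further along than C4-C3 at the transition state. At the transition state, O8-H8 is further along than C3-C5. The two bonds that only change order show a bond order of 1.45 for C4-O8 at the transition state and a bond order of 1.24 for C5-C7. Over the whole ring, the four forming and breaking bonds have made 59% of their change in bond order on average. I also write down a synchronicity of 0.81 at the transition state. As to where the saddle point stands between the two sides, the blind forecast that the transition state would be central holds: the transition state is central.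

Energies come now. Between the two sides the computed result is a reaction energy of -7.1 kcal/mol. At this level, that is more downhill than the nearly even balance the forecaster expected. For the way back I note a reverse barrier above the separate products that comes to 85.3 kcal/mol. In the forward direction the calculation gives a barrier of 78.2 kcal/mol above the separate reactants. Against this number, the blind forecast of 90.0 kcal/mol for the barrier lies 11.8 kcal/mol over the calculated value. A second calculation, at the more reliable ωB97M-V/def2-TZVP//B3LYP-D3(BJ)/def2-SVP and with each molecule at its lowest located minimum, gives this step a forward barrier of 85.5 kcal/mol.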